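Five atoms make up the ring in which the bonds change, and the reaction as drawn names them: `C[C:9](C)=[S+:3][O-:8].CS[C:1]#[CH:7]>>CS[C:1]1=[CH:7][O:8][S:3][C:9]1(C)C`. As drawn, from left to right, this step is a 1,3-dipolar cycloaddition of a sulfine (a thiocarbonyl oxide) to an alkyne. Read round the ring: C9 is bonded to S3, S3 to O8, and C1 to C7, while C9 and C1 stand unconnected, as do O8 and C7. S3 carries the positive formal charge and O8 the negative one. C9 bears two methyl groups, C1 bears the methylthio group, and C7 bears a hydrogen. Two bonds form, C9-C1 and O8-C7. C9-S3 drops to a single bond, and C1-C7 drops to a double bond.

How high is the saddle point between these two ends? And what has to be fixed before a height means anything: which kind of energy, and which zero? A convention has to stand before any value: unless the sentence names something else, read every energy as electronic energy at ωB97M-V/def2-TZVP on geometries from B3LYP-D3(BJ)/def2-SVP in the gas phase and every barrier as measured from the separated molecules. On that footing, the calculation finds a 21.4 kcal/mol barrier at ωB97M-V/def2-TZVP//B3LYP-D3(BJ)/def2-SVP in the gas phase, in electronic energy, above the separated molecules.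

Is that the barrier, or one barrier among several? Each further term has to be asked about in turn. Zero-point energy is the vibrational energy that a molecule holds even in its lowest vibrational state. With that term included, the path shows a 22.6 kcal/mol barrier at ωB97M-V/def2-TZVP//B3LYP-D3(BJ)/def2-SVP in the gas phase, in electronic energy with zero-point energy, above the separated molecules. Enthalpy is the next kind to check. Here the saddle point carries a 22.0 kcal/mol barrier at ωB97M-V/def2-TZVP//B3LYP-D3(BJ)/def2-SVP in the gas phase, in enthalpy, above the separated molecules.

What of free energy, with every mode treated as harmonic? The same saddle point carries a 35.5 kcal/mol barrier at ωB97M-V/def2-TZVP//B3LYP-D3(BJ)/def2-SVP in the gas phase, in free energy (harmonic, 1 atm), above the separated molecules. Does that value rest on how the low modes are handled? The scheme after Grimme yields a 35.9 kcal/mol barrier at ωB97M-V/def2-TZVP//B3LYP-D3(BJ)/def2-SVP in the gas phase, in free energy (low modes after Grimme, 1 atm), above the separated molecules. And what hangs on the standard state? With the other standard state, the harmonic treatment yields a 33.6 kcal/mol barrier at ωB97M-V/def2-TZVP//B3LYP-D3(BJ)/def2-SVP in the gas phase, in free energy (harmonic, 1 M), above the separated molecules. The treatment after Grimme, at that same state, yields a 34.0 kcal/mol barrier at ωB97M-V/def2-TZVP//B3LYP-D3(BJ)/def2-SVP in the gas phase, in free energy (low modes after Grimme, 1 M), above the separated molecules.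

One assumption remains untested: where does the count begin? The two partners can stand apart, or they can first form a complex. Counted from the complex of the two partners the barrier in electronic energy at B3LYP-D3(BJ)/def2-SVP in the gas phase is 7.7 kcal/mol higher than counted from the separated molecules. One caution: in a basis of this size each partner borrows the other's basis functions once the two are close, which lowers the complex and the transition state by a few kcal/mol against the separated molecules (basis-set superposition). What, then, is the climb from the complex? The calculation places it at a 26.6 kcal/mol barrier at ωB97M-V/def2-TZVP//B3LYP-D3(BJ)/def2-SVP in the gas phase, in electronic energy, above the complex of the two partners. Its free-energy counterpart is a 30.5 kcal/mol barrier at ωB97M-V/def2-TZVP//B3LYP-D3(BJ)/def2-SVP in the gas phase, in free energy (harmonic, 1 atm), above the complex of the two partners.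

Where does the step lead?

The step has a -41.6 kcal/mol reaction energy at ωB97M-V/def2-TZVP//B3LYP-D3(BJ)/def2-SVP in the gas phase, in electronic energy, between the minima at the two ends of the path. The path also shows a -50.7 kcal/mol reaction energy at B3LYP-D3(BJ)/def2-SVP in the gas phase, in electronic energy, between the minima at the two ends of the path.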